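Study notes on one step: `C=[C:9]1[O:7][C:1](=O)[C@:4]1(C)c1cccnc1>>C=[C:9]=[O:7].C[C:4](c1cccnc1)=[C:1]=O`.

Start with what sits on the reacting atoms. C4 is a quaternary carbon: it carries a methyl group and a pyridyl group, and its other two bonds go to C1 and C9. The pyridyl group is attached through the ring carbon one carbon away from the ring nitrogen. C4 is also drawn with a defined configuration. C1 is a carbonyl carbon: it holds a doubly bonded oxygen and is bonded to O7 and C4. C9 carries an exocyclic methylene group through a double bond, and it is bonded to O7 and C4 as well. O7 has just two neighbours, C1 and C9.

The reactant holds a four-membered ring. Going round it from the oxygen: O7, C1, C4, C9, and back to O7.

The step drawn here, read from left to right, is a [2+2] cycloreversion of a 4-alkylidene beta-lactone to two ketenes.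

Now the bookkeeping for the ring. C4-C9 breaks. C1-O7 breaks. These two bonds lie opposite each other in the drawing and share no atom. The other two ring bonds stay in place: C4-C1 rises to a double bond, and O7-C9 rises to a double bond. No pair of atoms that starts unbonded ends up bonded, and one molecule gives two.

Where does each atom go? C9 and O7 leave with the methylene group as `C=[C:9]=[O:7]`. In that product C9 is the middle carbon, and O7, a ring oxygen in the reactant, is now the terminal oxygen. C4 and C1 stay together in `C[C:4](=[C:1]=O)c1cccnc1`. There C1 is the middle carbon and keeps the oxygen it already had as a carbonyl carbon, and C4 is the terminal carbon, still bearing its methyl and pyridyl groups. C4 is a stereocentre in the reactant and carries no stereo mark in the product, where it is doubly bonded to C1. The methylene double bond on C9 and the carbon-oxygen double bond on C1 are drawn on both sides of the arrow. The pyridine ring is drawn unchanged as well, and none of its bonds is among those that change.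

Counted from the minimum at the reactant end of the path, the energies are electronic, at B3LYP-D3(BJ)/def2-SVP in the gas phase; how far a bond has come is measured by the share made of its change in Wiberg bond order from end to end of the path. This step's barrier is 46.4 kcal/mol and its reaction energy +19.7 kcal/mol. The saddle point in numbers: C4-C9 1.77 Å (bond order 0.58) and C1-O7 2.33 Å (bond order 0.15). 62%: so far, on the mean, the two breaking bonds have come at the saddle point; over 53 steps of the class, computed alike, the median is 57%, and the middle eight tenths run from 54% to 62%: this step lies at the upper edge of that span, within a point of its end. Up to a reaction energy of +24.5 kcal/mol, their median, these steps make up the less uphill half, with saddle points at a median of 60%; the other half at 56%: in this class the bonds have come further at the saddle points of the less uphill steps; this step is of the less uphill half. Three classes computed alike, in the order of their median reaction energies, each with that median and with the median of how far the bonds have come at its saddle points: a Curtius rearrangement, 222 steps: -47.6 kcal/mol, 34%; a transfer of two hydrogens from formic acid to a carbonyl group, drawn as one step, 131 steps: -17.1 kcal/mol, 42%; this step's class, 53 steps: +24.5 kcal/mol, 57%. In 0 of every 100 steps of this step's class the bond that stands in C4-C9's place is further along at the saddle point than the one in C1-O7's, in 98 the other way round; in 2 the two are level or no call can be made; in this step C1-O7 is the further along. A next step of this step's class has 5 points to allow for around the class's median: eight of ten or more of its steps keep within that. At the more reliable ωB97M-V/def2-TZVP the median reaction energy for the Curtius rearrangement would be about -56 kcal/mol in place of -47.6 kcal/mol.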